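`C[C:10](=[CH:3][CH-:7][N+:4](c1ccc([N+](=O)[O-])cc1)=[CH2:9])[CH3:5]>>C[C:10](/[CH:3]=[CH:7]\[N:4](c1ccc([N+](=O)[O-])cc1)[CH3:9])=[CH2:5]`

`CC(C)C[N+:4](=[CH2:9])[CH-:7][CH:3]=[C:10](C)[CH3:5]>>CC(C)C[N:4]([CH3:9])/[CH:7]=[CH:3]\[C:10](C)=[CH2:5]`

Read from left to right, both reactions drawn here are of one class: each is a [1,6] shift of hydrogen from a methyl group, cis to the dipole on the far carbon of the vinyl group, to the methylene end of a vinyl azomethine ylide, giving an N-methyl-1-aminodiene.

The reacting chain is the same in the 4-nitrophenyl member and the isobutyl member. N4 bears the formal positive charge and is drawn with a double bond to the methylene carbon C9. N4 is also bonded to C7, the carbon with the formal negative charge. C7 is bonded to C3, and C3 is joined by a double bond to C10, which carries two methyl groups. One of these methyl groups contains C5, and H5 is one of its hydrogens. In both members the H5-C9 bond forms and the H5-C5 bond breaks, in the same step. Along the chain, C5-C10 rises to a double bond and C3-C7 rises to a double bond, while C10-C3 drops to a single bond and N4-C9 drops to a single bond. The formal charges on N4 and C7 are absent from the drawn products.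

One group is changed: the substituent on N4 is a 4-nitrophenyl group in the 4-nitrophenyl member and an isobutyl group in the isobutyl member. It stands next to the reacting atoms, on N4, the neighbour of C9, the carbon that receives H5. N4 is also one end of N4-C9. The product of the 4-nitrophenyl member is `[CH2:5]=[C:10](C)/[CH:3]=[CH:7]\[N:4]([CH3:9])c1ccc([N+](=O)[O-])cc1`, and that of the isobutyl member is `[CH2:5]=[C:10](C)/[CH:3]=[CH:7]\[N:4]([CH3:9])CC(C)C`. In each, C9 and H5 belong to a methyl group on N4, and C5 is the methylene end of the diene.

Either member's barrier starts from the reactant at its lowest located minimum; the level B3LYP-D3(BJ)/def2-SVP and the gas phase apply to every barrier here; no structure is optimised anew for the other kind of energy: geometries and harmonic frequencies are those of B3LYP-D3(BJ)/def2-SVP; no lower barrier is named where the two lie within 1.0 kcal/mol; a free energy here means 298.15 K and an ideal gas at 1 atm for every molecule.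

In electronic energy the barrier is 3.6 kcal/mol for the 4-nitrophenyl member and 7.3 kcal/mol for the isobutyl member, a gap of 3.7 kcal/mol with the 4-nitrophenyl member as the lower.

The 4-nitrophenyl member comes to a barrier of 4.1 kcal/mol in free energy, the isobutyl member to one of 7.0 kcal/mol, a gap of 2.9 kcal/mol with the 4-nitrophenyl member as the lower.

Between electronic energy and free energy the two barriers move by +0.5 kcal/mol (the 4-nitrophenyl member) and -0.3 kcal/mol (the isobutyl member); with its sign, as the isobutyl member's barrier less the 4-nitrophenyl member's, the gap reads +3.7 kcal/mol and then +2.9 kcal/mol: a move of 0.8 kcal/mol.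

With 41 pairs of 49 reactions of this class counted, the same change of the kind of energy moves a barrier by 0.5 kcal/mol in the median and a pair's gap by 0.4 kcal/mol, sizes without sign; eight of ten gaps move by 1.0 kcal/mol or less; among the 23 pairs with a called gap in electronic energy the order is the same in free energy for 17, the other way round for none and too close to call for 6; this pair is one of those counted.

Where a further pair of the class comes in, take the gap in electronic energy as the estimate of the gap in free energy, usually to within 1.0 kcal/mol; a barrier by itself moves by 0.5 kcal/mol in the median, more than a gap (0.4 kcal/mol) but less than twice as far; the 1.0 kcal/mol comes from the spread of the gaps' moves and says nothing of the error of the harmonic treatment.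

Here the gap moves by 0.8 kcal/mol, which is within the allowance of 1.0 kcal/mol; the order of the two holds, with the 4-nitrophenyl member the lower in electronic energy as in free energy.

How often such an estimate holds was counted on some computed cases of the class; for further cases it may hold less often.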